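At the reactant end of the path, before any bond has started to change, there is one molecule, a cyclopentadiene with three substituents on its ring. The step as drawn is `CCO[C:4]1=[CH:3][CH:5]=[CH:2][C@@:6]1(C)[C:9](=O)OC>>CCO[C:4]1=[C:6](C)[C@H:2]([C:9](=O)OC)[CH:5]=[CH:3]1`. The step drawn here, read from left to right, is a [1,5]-sigmatropic shift of an acyl group around a cyclopentadiene ring.

Take the reactant atom by atom. Its five-membered ring runs C6, C4, C3, C5, C2 and back to C6. C6 is the saturated ring carbon: it carries a methyl group and the ester group, and it has no hydrogen. The ester group is joined to C6 through its carbonyl carbon, C9, which bears a carbonyl oxygen and a methoxy group; this is the acyl group that the class names. C4, the ring neighbour of C6 on one side, carries an ethoxy group through its oxygen and stands in a double bond to C3. C2, the ring neighbour of C6 on the other side, carries one hydrogen and stands in a double bond to C5. C3 and C5 carry one hydrogen each and are joined to each other by a single bond.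

What has to happen can be read from the two ends. One bond forms and one breaks: the new bond C9-C2 forms and C9-C6 breaks, so the ester group passes from C6 to its ring neighbour C2. C9 keeps its carbonyl oxygen and its methoxy group, the methyl group stays on C6, and the ethoxy group stays on C4. The remaining four bonds that change all lie in the ring. C6-C4 rises to a double bond and C5-C3 rises to a double bond, while C2-C5 drops to a single bond and C3-C4 drops to a single bond.

The product is again a cyclopentadiene, now with C2 as its saturated ring carbon, carrying the ester group and one hydrogen. C6 carries the methyl group and stands in a double bond to C4, which carries the ethoxy group, so these two groups now sit at the two ends of one double bond. The other double bond, C5-C3, has one hydrogen on each of its carbons. C6 is drawn as a stereocentre in the reactant, and C2 is drawn as one in the product. Over the step the ring keeps its five atoms and its three substituents.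

Counted from the minimum at the reactant end of the path, the energies are electronic, at B3LYP-D3(BJ)/def2-SVP in the gas phase; how far a bond has come is measured by the share made of its change in Wiberg bond order from end to end of the path. The barrier comes to 29.6 kcal/mol, the reaction energy to +0.5 kcal/mol. At the saddle point C9-C2 measures 1.80 Å (bond order 0.50) and C9-C6 measures 1.82 Å (bond order 0.48). There the two forming and breaking bonds have come 50% of their way on the mean; in its class, 97 steps computed alike, the median is 50% and eight of ten lie between 48% and 52%: this step lies inside that span. These steps split at their median reaction energy, -1.7 kcal/mol: the half with the lower reaction energies has its saddle points at a median of 49%, the other half at 50%: within a point of each other: in this class the two halves do not part; this step is of the half with the higher reaction energies. Its class beside two others computed alike, in the order of their median reaction energies; each gives that median and the median of how far the bonds have come at the saddle points: a hydride shift from boron to carbon in the Lewis adduct of a borane and a carbonyl compound, 85 steps: -37.5 kcal/mol, 10%; a 1,3-dipolar cycloaddition of an azide to an alkene, 468 steps: -20.4 kcal/mol, 35%; this step's class, 97 steps: -1.7 kcal/mol, 50%. Within 2 points of the median of this step's class: there lie eight of ten or more of its steps, and so much a next step of the class has to allow for.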